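A furan ring with a methoxy group meets an aldehyde that carries a trifluoromethyl group: `CO[c:5]1[cH:1][cH:8]o[cH:7]1.FC(F)(F)[CH:9]=[O:2]>>CO[C:5]1=[CH:1][C@@H:8]2O[C@H:7]1[C@H:9](C(F)(F)F)[O:2]2`. Two bonds form, C7-C9 and C8-O2, and the product is a bicycle in which the old ring oxygen bridges the two carbons beside it. Partner A is `CO[c:5]1[cH:1][cH:8]o[cH:7]1`, which bears C1, C5, C7 and C8, and partner B is `[O:2]=[CH:9]C(F)(F)F`, which bears O2 and C9. Where the path begins, the two partners lie side by side in one complex.

Reactant end of the path, transition state, product end: in that order, the labelled atoms' IAO charges, at B3LYP-D3(BJ)/def2-SVP, in e: C7 -0.06, 0.02, 0.06; C5 0.16, 0.23, 0.20; C1 -0.25, -0.25, -0.29; C8 0.05, 0.18, 0.26; C9 0.20, 0.09, 0.03; O2 -0.34, -0.51, -0.41.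

O2 is the carbonyl oxygen of the aldehyde, and in the product it sits as an ether oxygen between C9 and C8. In the calculation, O2 is more negative at the transition state than at either end of the path: by 0.17 e than at the reactant end, by 0.10 e than at the product end. C8 is the ring carbon beside the furan oxygen on the side away from the methoxy group, and in the product it carries two oxygens. The computed charges show that on the way to the transition state C8 has become more positive by 0.13 e: the largest such shift among the labelled atoms. For the furan ring with its methoxy group as one unit, partner A as a whole bears a net charge of +0.40 e at the transition state: it has given up that much negative charge to the other partner.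

The Wiberg bond orders (IAO basis, at B3LYP-D3(BJ)/def2-SVP) of the bonds that change, again at the reactant end of the path, the transition state and the product end: C7-C9 0.06, 0.62, 0.93; C8-O2 0.02, 0.30, 0.88; C5-C1 1.23, 1.46, 1.73; C7-C5 1.49, 1.12, 0.97; C1-C8 1.59, 1.31, 1.00; C9-O2 1.91, 1.36, 0.98.

C7 is the ring carbon between the furan oxygen and the methoxy-bearing carbon, and C9 is the aldehyde carbon next to the trifluoromethyl group. By the computed orders, of the bonds that form or break, C7-C9, which forms, has come furthest at the transition state, 65% of its change in bond order, and C8-O2, which forms, least, 33%.

The Wiberg orders of an atom's own changing bonds, summed at the reactant end of the path, then at the transition state, then at the product end: O2 (C8-O2 and C9-O2): 1.93, 1.66, 1.86, with its lowest value at the transition state; C8 (C8-O2 and C1-C8): 1.61, 1.61, 1.88, with a value at the transition state that is neither its lowest nor its highest by as much as 0.10.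

Where a labelled atom with two or more changing bonds is more negative at the transition state than at either end of the path, the sum of these bonds' orders is lowest at the transition state, by 0.10 or more against both ends, in 95 of every 100 such atoms in the steps computed for this set as this one was, neither lowest nor highest by that much in 5, and highest in 0; O2 belongs to the 95 with the lowest sum at the transition state.

For the endo approach, with the reacting atoms in a ring of six at the transition state, the calculation gives an 8.5 kcal/mol barrier in electronic energy above the separated molecules at ωB97M-V/def2-TZVP//B3LYP-D3(BJ)/def2-SVP in the gas phase.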